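What happens to the atoms in this step, and which bonds are new on the product side?

Start from the groups on and next to the reacting atoms, as they stand in the step as drawn: `C[C:4](=[CH2:9])[CH2:2][S@@:8](C)=[N:3]C(=O)c1cc(F)cc(F)c1>>C[C:4]([CH2:9][N:3](C(=O)c1cc(F)cc(F)c1)[S:8]C)=[CH2:2]`.

As drawn, from left to right, this step is a [2,3] rearrangement of an allyl sulfilimine to an N-allyl sulfenamide.

Take the left-hand molecule, the allyl sulfilimine. S8 bears a methyl group, a single bond to the methylene carbon C2 and a double bond to N3, and it is drawn as a stereocentre. N3 carries an acyl group: a benzoyl group whose ring has two fluorine atoms, each meta to the carbonyl carbon. C2 has two hydrogens and is bonded to C4. C4 carries a methyl group and a double bond to C9, a terminal methylene carbon with two hydrogens.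

Now the right-hand molecule, the N-allyl sulfenamide. N3 has three single bonds, to the carbonyl carbon, to S8 and to C9. S8 has two neighbours, N3 and its methyl group, and carries no stereo mark. C9 is a methylene carbon between N3 and C4. C4 carries its methyl group and a double bond to C2, which is the terminal methylene carbon on this side.

Compare the two sides bond by bond. C9-N3 forms, joining the nitrogen to the carbon two bonds away from C2. C2-S8 breaks. C4-C2 rises to a double bond, and C9-C4 drops to a single bond. The line between sulfur and nitrogen is double on the left and single on the right.

Each reaction energy is taken between the reactant and the product, each at its lowest located minimum; the comparison is of electronic energies in the gas phase; both levels are run on one set of geometries, from B3LYP-D3(BJ)/def2-SVP.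

The reaction energy of this step is -21.6 kcal/mol at B3LYP-D3(BJ)/def2-SVP, -13.6 kcal/mol at B3LYP-D3(BJ)/def2-TZVP; that is a shift of +8.0 kcal/mol.

For this class (70 counted steps), the median shift is +8.7 kcal/mol, with eight of ten between +7.9 kcal/mol and +9.6 kcal/mol; this step is among those counted and lies inside that span.

As to a further step of the class, the estimate of the reaction energy at B3LYP-D3(BJ)/def2-TZVP is the value at B3LYP-D3(BJ)/def2-SVP plus 8.7 kcal/mol, allowing 0.9 kcal/mol, that span's farthest reach from its median; the margin is on the shift between the two levels alone, not on how accurate either level is.

On this step: -21.6 kcal/mol plus 8.7 kcal/mol gives -12.9 kcal/mol, against -13.6 kcal/mol at B3LYP-D3(BJ)/def2-TZVP, a gap of 0.7 kcal/mol, inside the margin; taken over unchanged, the value at B3LYP-D3(BJ)/def2-SVP would lie 8.0 kcal/mol from the one at B3LYP-D3(BJ)/def2-TZVP.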